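Start with what sits on the reacting atoms in `O=[C:4]=[CH:6]F.FC(F)(F)C=[C:3]=[O:9]>>O=[C:4]1[C@H:6](F)/[C:3](=C/C(F)(F)F)[O:9]1`. Two ketenes go in and one ring comes out, and neither side carries a formal charge. In the fluorinated ketene, C4 holds its oxygen and a double bond to C6, and C6 holds a fluorine and a hydrogen. The fluorine therefore sits directly on a reacting atom. In the other ketene, C3 holds O9 and a double bond to an unlabelled carbon, and that carbon holds a hydrogen and the trifluoromethyl group. The trifluoromethyl group therefore sits one carbon away from C3, on an atom that forms no new bond.

Now walk round the product. The ring has four atoms: C4, C6, C3 and O9, two from each ketene. Two new bonds close it. C6-C3 forms and joins the fluorine-bearing carbon to the carbon that held O9. C4-O9 forms and joins the carbonyl carbon of the fluorinated ketene to the oxygen of the other partner. C6-C4 drops to a single bond, and C3-O9 drops to a single bond.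

Everything else stays in place. C4 keeps its own oxygen as a carbonyl group outside the ring, and O9 is now the ring oxygen, bonded to both C3 and C4. That makes the product a four-membered lactone. C3 keeps its double bond to the unlabelled carbon, which now stands outside the ring and carries the trifluoromethyl group. C6 ends up as a ring carbon with fluorine and hydrogen on it, and it is a stereocentre as drawn.

How high is the barrier to joining these two partners?

Each number in a solvent rests on single points at the gas-phase geometries, in electronic energy at B3LYP-D3(BJ)/def2-SVP, and is set against the gas phase; the barrier is counted from the complex of the two partners; up to 0.5 kcal/mol counts as about the same. The calculation gives this step a barrier of 15.2 kcal/mol in the gas phase. The conductor-like model lowers the barrier by 5.8 kcal/mol in acetonitrile and lowers it by 3.1 kcal/mol in toluene. SMD lowers the barrier by 6.3 kcal/mol in acetonitrile and lowers it by 3.1 kcal/mol in toluene. The conductor-like model and SMD lie within 0.5 kcal/mol of each other in the barrier, for each solvent. Charges are IAO charges. The labelled atoms are C4 and C6 of the fluorinated ketene and C3 and O9 of the trifluoromethyl ketene; at them C6-C3 and C4-O9 form, and C6-C4 and C3-O9 each drop to a single bond. Signs aside, the labelled atoms bear 0.15 e more charge at the transition state than at the reactant end of the path. Of every 100 steps computed alike whose labelled atoms bear over 0.10 e more charge, signs aside, at the transition state, acetonitrile in the conductor-like model lowers the barrier in 64, leaves it about the same in 20 and raises it in 16: this step is one of the 64 with the lower barrier; in SMD acetonitrile lowers this step's barrier.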